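Question: for the step `F[B-:5](F)([CH2:7][CH:6]=[CH2:3])[N+:2](Cc1ccco1)=[CH2:4]>>F[B:5](F)[N:2](Cc1ccco1)[CH2:4][CH2:3][CH:6]=[CH2:7]`, which bonds change, what is the transition state like, and how high is the barrier?

The ring in which the bonds change has six atoms: B5, C7, C6, C3, C4 and N2, closed by the bond from N2 back to B5. The step drawn here, read from left to right, is a transfer of the allyl group from boron to the imine carbon within the adduct of an allylborane with an imine, over a ring of six, giving an aminoborane. Reading round the ring, C3-C4 forms and C7-B5 breaks. C6-C7 rises to a double bond, C3-C6 drops to a single bond and N2-C4 drops to a single bond. B5 carries two fluorines and a formal negative charge. N2 carries a formal positive charge and a methylene group joined to a furan ring. C3, C4 and C7 are methylene ends, and C6 bears one hydrogen. The formal charges are gone in the product as drawn.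

What shape does the ring take at the saddle point, how far has each bond come there, and what happens to the charge on the two carbons of the new bond? At the saddle point the six atoms lie roughly as in the boat form of cyclohexane. By bond order is meant the Wiberg bond order in the IAO basis, by charge the IAO charge, at B3LYP-D3(BJ)/def2-SVP. The optimised structure has lengths of 2.12 Å for C3-C4 and 1.88 Å for C7-B5 at the transition state. For comparison, the ends of the path supply C7-B5 at 1.63 Å at the reactant end of the path and C3-C4 at 1.54 Å at the product end of the path. In bond order, the saddle point carries a C3-C4 bond order of 0.44 at the transition state and a C7-B5 bond order of 0.55. C3-C4 has made 44% of its change in bond order, and C7-B5 has made 37% of its change in bond order. On average the two forming and breaking bonds stand at 40% of their change in bond order, with a synchronicity of 0.91 at the transition state. Around the ring, the allyl part has a C6-C7 bond order of 1.35 at the transition state and a C3-C6 bond order of 1.45, and the nitrogen has an N2-C4 bond order of 1.40 and a B5-N2 bond order of 0.88. On the charges, the calculation has C3 with a charge of -0.32 e at the reactant end of the path and C3 with a charge of -0.32 e at the transition state. The other carbon of the new bond shows C4 with a charge of -0.05 e at the reactant end of the path and C4 with a charge of -0.10 e at the transition state.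

Where between reactant and product does this structure stand? The saddle point is central, and along the path the bonds change in one stage.

How high is the barrier, and where does the step end? Unless something else is named, barriers are counted from the reactant at its lowest located minimum and given in free energy (harmonic, 1 atm), in the gas phase, at ωB97M-V/def2-TZVP//B3LYP-D3(BJ)/def2-SVP. The climb comes out as a 16.0 kcal/mol barrier in free energy (harmonic, 1 atm) above the reactant at its lowest located minimum at ωB97M-V/def2-TZVP//B3LYP-D3(BJ)/def2-SVP in the gas phase. The step closes with a -24.0 kcal/mol reaction energy in free energy (harmonic, 1 atm) between the reactant and the product, each at its lowest located minimum at ωB97M-V/def2-TZVP//B3LYP-D3(BJ)/def2-SVP in the gas phase.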